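Which bonds change in the step `C1COC([C:4](=[O:5])[SiH3:6])O1>>C1COC([C:4][O:5][SiH3:6])O1`, and what barrier does that change carry?

The bonds to be made and broken are these: Si6-O5 forms, Si6-C4 breaks, and C4-O5 drops to a single bond. As drawn, from left to right, this step is a 1,2-shift of silicon from carbon to oxygen in an acylsilane.

The reactant, `[O:5]=[C:4]([SiH3:6])C1OCCO1`, is one neutral molecule with no formal charge on any atom. It contains a five-membered ring of three carbons and two oxygens. On one side the two ring oxygens are joined by two methylene carbons, and on the other by one ring carbon. That single ring carbon is bonded to both oxygens, carries one hydrogen, and holds C4 as its substituent. C4 has three neighbours: this ring carbon, O5 through a double bond, and Si6. It carries no hydrogen. O5 is terminal and is bonded to C4 alone. Si6 bears three hydrogens, and its remaining neighbour is C4. C4 and O5 therefore make up a carbonyl group, and Si6 with its hydrogens is a silyl group on the carbonyl carbon.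

Every bond that changes lies among C4, O5 and Si6. The ring and the three hydrogens on Si6 appear unchanged on both sides of the reaction.

The product, `[SiH3:6][O:5][C:4]C1OCCO1`, has a new silicon-oxygen bond, and O5 now bears two single bonds, one to C4 and one to Si6. C4 now bears O5 and the ring carbon alone: it is a neutral divalent carbon, the centre of a carbene.

Counted from the reactant at its lowest located minimum: electronic energies, gas phase, geometries from B3LYP-D3(BJ)/def2-SVP throughout.

This step's barrier is 39.0 kcal/mol at B3LYP/def2-SVP and 40.3 kcal/mol at B3LYP-D3(BJ)/def2-SVP: it moves by +1.3 kcal/mol.

Of its class 77 steps are computed alike: for them that move has a median of +1.4 kcal/mol, and eight of ten lie between +0.6 kcal/mol and +2.1 kcal/mol: this step lies inside that span.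

A next step of this class computed alike: its barrier at B3LYP/def2-SVP plus the class's median, give or take 0.8 kcal/mol, is what to expect at B3LYP-D3(BJ)/def2-SVP: it held in eight of ten or more of these steps.

For this step too the sum came within the allowance: 40.4 kcal/mol, 0.1 kcal/mol from its barrier at B3LYP-D3(BJ)/def2-SVP; without the median added the miss is 1.3 kcal/mol; this step is one of the 77 steps counted.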